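The hydrogen member is drawn as `[CH:7]1=[CH:3][CH2:9][S:5][CH:1]=[CH:6]1>>[CH:7](/[CH:3]=[CH2:9])=[CH:6]/[CH:1]=[S:5]`, and the 4-bromophenyl member as `Brc1ccc([C:7]2=[CH:3][CH2:9][S:5][CH:1]=[CH:6]2)cc1>>Brc1ccc(/[C:7]([CH:3]=[CH2:9])=[CH:6]/[CH:1]=[S:5])cc1`. The two reactions shown share their class: either one, taken from left to right as drawn, is a six-electron ring opening of a 2H-thiopyran, in which the bond from sulfur to the saturated ring carbon breaks, to an open-chain thiocarbonyl compound with a cis middle double bond.

Both the hydrogen member and the 4-bromophenyl member have a six-membered ring with one sulfur atom on the left-hand side and an open chain on the right-hand side. Around the ring the atoms run C7, C3, C9, S5, C1, C6 and back to C7; C3-C7 and C6-C1 are drawn double, and C9 is the saturated methylene carbon bound to sulfur. On the right-hand side S5-C9 is gone, so the ring is open, with C9 and S5 as the two chain ends. S5-C1 rises to a double bond, the thiocarbonyl end of the chain. C9-C3 rises to a double bond, a methylene end. C7-C6 rises to a double bond in the middle of the chain. C3-C7 and C6-C1 drop to single bonds. The one group changed from member to member stands on C7: a hydrogen atom in the hydrogen member, and in the 4-bromophenyl member a 4-bromophenyl group bound through its ring carbon opposite bromine. On the left-hand side C7 is a ring atom at the end of C3-C7 and C7-C6, with C3 between it and C9. On the right-hand side C7 is a chain carbon at the end of the same two bonds, so the group sits on an atom whose bonds change.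

Only the level changes; the reaction energies stay electronic and in the gas phase; right-hand side less left-hand side, taken between the reactant and the product, each at its lowest located minimum: that is either member's reaction energy; at neither level is a structure relaxed again: reactants and products stand as optimised at B3LYP-D3(BJ)/def2-SVP; lower means further towards the negative; at 1.0 kcal/mol or less apart, two reaction energies are too close to call. For the reaction energy at M06-2X/def2-TZVP the calculation returns 16.9 kcal/mol for the hydrogen member and 18.4 kcal/mol for the 4-bromophenyl member, so that the hydrogen member lies 1.5 kcal/mol lower. At ωB97M-V/def2-TZVP the reaction energy of the hydrogen member is 18.2 kcal/mol and that of the 4-bromophenyl member 19.8 kcal/mol; the two differ by 1.6 kcal/mol, with the hydrogen member the lower. Subtracting the hydrogen member's reaction energy from the 4-bromophenyl member's gives the energy of a formal exchange: the 4-bromophenyl member's reaction forwards, the hydrogen member's backwards. The step from M06-2X/def2-TZVP to ωB97M-V/def2-TZVP changes the reaction energy of the hydrogen member by +1.3 kcal/mol and that of the 4-bromophenyl member by +1.4 kcal/mol; that takes the difference from +1.5 kcal/mol to +1.6 kcal/mol: a change of 0.1 kcal/mol. For this class the count runs over 263 pairs, which draw on 242 reactions: one reaction energy shifts by 1.4 kcal/mol and a pair's difference by 0.3 kcal/mol (median sizes); in eight pairs out of ten the difference changes by 0.5 kcal/mol at most; ranking is possible at M06-2X/def2-TZVP for 221 pairs: at ωB97M-V/def2-TZVP the ranking comes out the same in 217, opposite in none, too close to call in 4; this pair was itself counted. For one more pair from the class, estimate the difference at ωB97M-V/def2-TZVP by the one at M06-2X/def2-TZVP; eight times out of ten the two lie within 0.5 kcal/mol; the lower member stays the lower in 217 of 221 pairs that can be ranked; the 0.3 kcal/mol of a difference compares with 1.4 kcal/mol for a reaction energy on its own: at least double; the accuracy of either level is not what these counts test. In this pair the difference changes by 0.1 kcal/mol, within the rule's 0.5 kcal/mol; the ranking is the same both times: the hydrogen member lies lower at M06-2X/def2-TZVP and at ωB97M-V/def2-TZVP.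

How often such an estimate holds was counted on some computed cases of the class; for further cases it may hold less often.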